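`CC[c:2]1o[cH:6][cH:1][cH:8]1.Fc1cccc([CH:4]=[O:7])c1`

What does one group on C2 do to this step? I begin with the ethyl member, `CC[c:2]1o[cH:6][cH:1][cH:8]1.Fc1cccc([CH:4]=[O:7])c1>>CC[C@:2]12O[C@H:6]([CH:1]=[CH:8]1)[C@@H:4](c1cccc(F)c1)[O:7]2`. I read the drawing. The five-membered ring carries the ethyl group on C2, next to the ring oxygen. The aldehyde brings C4 and O7. Two bonds form: C6-C4 and C2-O7. C4-O7 drops to a single bond. C6-C1 drops to a single bond, C8-C2 drops to a single bond, and C1-C8 rises to a double bond. C2 and C6 end up as the bridgeheads of the product.

Now the partner, the methoxy member, `CO[c:2]1o[cH:6][cH:1][cH:8]1.Fc1cccc([CH:4]=[O:7])c1>>CO[C@:2]12O[C@H:6]([CH:1]=[CH:8]1)[C@@H:4](c1cccc(F)c1)[O:7]2`. The aldehyde stays the same. The ring stays the same. Only the group on C2 differs: a methoxy group in place of the ethyl group. C2 is an atom that gains a bond. The change sits right on it.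

I have three questions. What happens to the barrier? What happens at the transition state, bond by bond? What happens to the charges on the atoms of C2-O7?

Energies come first. I fix my convention: unless something else is named, barriers are counted from the separated molecules and given in electronic energy, in the gas phase, at ωB97M-V/def2-TZVP//B3LYP-D3(BJ)/def2-SVP. Each member's transition state is the exo one; the endo paths are not compared here. For the swap of groups, going from the methoxy member to the ethyl member raises the barrier in electronic energy above the separated molecules at ωB97M-V/def2-TZVP//B3LYP-D3(BJ)/def2-SVP in the gas phase by 6.0 kcal/mol, from 16.0 kcal/mol to 22.0 kcal/mol. I look at the two barriers once more with the method behind the geometries. The barrier in electronic energy above the separated molecules at B3LYP-D3(BJ)/def2-SVP in the gas phase for the methoxy member, 15.3 kcal/mol, is lower than that for the ethyl member, 21.9 kcal/mol.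

Now the transition states. For all that comes now, the charges are IAO charges and the bond orders are of Wiberg's kind, in the IAO basis, at B3LYP-D3(BJ)/def2-SVP. The group stands on C2. The bond to ask about now is C2-O7. How far has it come in each member? The share of its change in bond order that C2-O7 has made at the transition state of the methoxy member, 34%, is smaller than that at the transition state of the ethyl member, 43%. Then the other new bond, C6-C4, with its two carbons. The two members are about the same in the share of its change in bond order that C6-C4 has made, the charge on C6 and the charge on C4, all at the transition state. Inside the methoxy member, which of the two new bonds has come further? At the transition state of the methoxy member, C6-C4 is further along than C2-O7. And where on the path do the two transition states stand? The transition state is central in both members.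

Where does each step end? I compare the two sides of the reaction. The reaction energy in electronic energy between the separate, relaxed molecules of the two sides at ωB97M-V/def2-TZVP//B3LYP-D3(BJ)/def2-SVP in the gas phase for the ethyl member, 1.1 kcal/mol, is higher than that for the methoxy member, -3.9 kcal/mol.

Back to the atoms of C2-O7, at the transition state. C2 carries the group I changed, and I take it now. The charge on C2 at the transition state of the methoxy member, 0.49 e, is more positive than that at the transition state of the ethyl member, 0.33 e. O7 is the atom that meets it. The charge on O7 at the transition state of the methoxy member, -0.54 e, is more negative than that at the transition state of the ethyl member, -0.49 e. Does the charge on O7 go along with the barrier here? In this pair the lower barrier in electronic energy above the separated molecules at ωB97M-V/def2-TZVP//B3LYP-D3(BJ)/def2-SVP in the gas phase goes with the more negative charge on O7 at the transition state.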